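The question: which bonds change in `CC[C@H:3]1[CH2:8][CH:1]=[N:7]1>>CC/[CH:3]=[N:7]/[CH:1]=[CH2:8]`, and how high is the barrier of this step?

The bond to be broken is C8-C3, and no new bond has to be made. The three remaining bonds of the ring stay in place and change their order: C8-C1 rises to a double bond, N7-C3 rises to a double bond, and C1-N7 drops to a single bond.

The reactant is a four-membered ring of three carbons and one nitrogen. C1 carries one hydrogen and is doubly bonded to N7. C8 is a methylene group that links C1 to C3. C3 carries the ethyl group and one hydrogen, is singly bonded to N7, and is the one stereocentre as drawn.

Cutting the ring at C8-C3 leaves an open chain, and its atoms run C3, N7, C1, C8. One end of the chain is the ethyl group on C3, and the other is the methylene end at C8. The valences of the drawn structures balance in a plain way. C3 and C8 each have one valence open once the ring is cut. C3 fills it with a second bond to N7, and C8 fills it with a second bond to C1. The nitrogen keeps three bonds in all, so its link to C1 is a single bond in the product.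

No hydrogen moves: C1 and C3 keep one each, and C8 keeps two. The ethyl group keeps all its bonds. The reactant has one ring and one double bond as drawn, while the product has no ring and two double bonds, with N7 and C1 joined by the single bond between them. With its double bond to N7, C3 is no stereocentre in the product. The next question is how high the barrier of this step stands.

Energies are electronic, at B3LYP-D3(BJ)/def2-SVP; the barrier is counted from the minimum at the reactant end of the path; each number in a solvent rests on single points at the gas-phase geometries and is set against the gas phase; 0.5 kcal/mol or less counts as about the same. For this saddle point the calculation finds a barrier of 31.9 kcal/mol in the gas phase. In acetonitrile the conductor-like model raises the barrier by 0.3 kcal/mol and SMD raises it by 1.1 kcal/mol: the first counts as about the same as in the gas phase. In toluene the conductor-like model raises the barrier by 0.1 kcal/mol and SMD raises it by 0.9 kcal/mol: the first counts as about the same as in the gas phase. Between the two solvents in the conductor-like model the barrier differs by 0.2 kcal/mol, which counts as about the same. The charges are IAO charges. The labelled atoms are C1, C3, C8 and N7 as drawn, and at them C8-C3 breaks, C8-C1 and N7-C3 rise to double bonds, and C1-N7 drops to a single bond. At the transition state the labelled atoms bear 0.11 e more charge, signs aside, than at the reactant end of the path. In every 100 steps computed alike whose labelled atoms bear over 0.10 e more charge, signs aside, at the transition state, acetonitrile in the conductor-like model lowers the barrier in 64, raises it in 16 and leaves it about the same in 20: this step belongs to the 20 with about the same barrier; in SMD acetonitrile raises this step's barrier.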